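`CC[C:3]#[N+:9][CH2-:4].C1C[CH:8]=[CH:2]O1`

The question: what happens to the barrier of this addition when the hydrogen on C3 is replaced by an ethyl group? As drawn, the ethyl member reads `CC[C:3]#[N+:9][CH2-:4].C1C[CH:8]=[CH:2]O1>>CC[C:3]1=[N:9][CH2:4][C@H:8]2CCO[C@@H:2]12`, and the hydrogen member has `[CH:3]#[N+:9][CH2-:4]` in place of `[CH2-:4][N+:9]#[C:3]CC`, with the same partner `[CH:8]1=[CH:2]OCC1`. C3 is the carbon triply bonded to N9 as drawn and bears the varied group; C4 is the methylene end on the other side of N9. In the ring partner, C2 bears the ring oxygen and C8 bears a ring methylene group. Two bonds form, C3-C2 and C4-C8, while C2-C8 drops to a single bond and C3-N9 drops from a triple to a double bond. The varied group stands on C3, an atom that gains a bond.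

The forecaster reasoned that both partners were electron-rich and that the main orbital interaction would run from the filled orbital of the alkene into the empty orbital of the dipole. It reasoned that an ethyl group on C3 would donate electron density into the dipole and raise that empty orbital. It also expected the ethyl group to stabilise the free dipole and to obstruct the approach of C3 to C2. The forecaster concluded that the hydrogen member should have the lower barrier, and it guessed a definite size for the gap.

Unless something else is named, barriers are counted from the separated molecules and given in electronic energy, in the gas phase, at ωB97M-V/def2-TZVP//B3LYP-D3(BJ)/def2-SVP. The blind forecast that the hydrogen member would have the lower barrier does not hold: the barrier in electronic energy above the separated molecules at ωB97M-V/def2-TZVP//B3LYP-D3(BJ)/def2-SVP in the gas phase for the hydrogen member, 9.8 kcal/mol, is higher than that for the ethyl member, 8.3 kcal/mol. On the size, the blind forecast of 2.5 kcal/mol for the gap by which the hydrogen member would lie below the other, both barriers taken in electronic energy above the separated molecules at ωB97M-V/def2-TZVP//B3LYP-D3(BJ)/def2-SVP in the gas phase, came out 4.0 kcal/mol too large. In the calculation, the barrier in electronic energy above the separated molecules at ωB97M-V/def2-TZVP//B3LYP-D3(BJ)/def2-SVP in the gas phase of the ethyl member lies 1.5 kcal/mol below that of the hydrogen member.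

Each member's transition state comes next. The charges are IAO charges and the bond orders are of Wiberg's kind, in the IAO basis, at B3LYP-D3(BJ)/def2-SVP. C3 carries the changed group, and the bond to ask about is C3-C2, taken beside C4-C8. C3-C2 and C4-C8 are about equally far along at the transition state of the ethyl member, and C4-C8 and C3-C2 are about equally far along at the transition state of the hydrogen member. How evenly the two bonds change is given by a synchronicity of 0.99 at the transition state of the ethyl member against a synchronicity of 0.94 at the transition state of the hydrogen member. The two members are about the same in the mean share of their change in bond order that the two forming bonds have made, the charge on C2 and the charge on C8, all at the transition state. The transition state is early in both members.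

Now the two ends of the dipole. At the carbon that carries the change, the charge on C3 at the transition state of the hydrogen member, -0.15 e, is more negative than that at the transition state of the ethyl member, 0.03 e. At the other end, the charge on C4 at the transition state of the ethyl member, -0.25 e, is more negative than that at the transition state of the hydrogen member, -0.21 e.

Both steps end in a fused bicycle, with `CCC1=NC[C@H]2CCO[C@@H]12` for the ethyl member and `C1=NC[C@H]2CCO[C@@H]12` for the hydrogen member, and the reaction energy in electronic energy between the separate, relaxed molecules of the two sides at ωB97M-V/def2-TZVP//B3LYP-D3(BJ)/def2-SVP in the gas phase for the ethyl member, -78.1 kcal/mol, is lower than that for the hydrogen member, -75.6 kcal/mol. Finally, the barrier in electronic energy above the separated molecules at B3LYP-D3(BJ)/def2-SVP in the gas phase for the ethyl member, 5.2 kcal/mol, is lower than that for the hydrogen member, 6.8 kcal/mol.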